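`CC/[CH:9]=[N+:2](/C)[CH2-:5].C[C:4](CO)=[CH2:3]>>CC[C@@H:9]1[N:2](C)[CH2:5][CH2:3][C@:4]1(C)CO`

`CC/[CH:9]=[N+:2](/C)[CH2-:5].CO[C:4](C)=[CH2:3]>>CC[C@H:9]1[N:2](C)[CH2:5][CH2:3][C@@:4]1(C)OC`

Read from left to right, both reactions drawn here are of one class: each is a 1,3-dipolar cycloaddition of an azomethine ylide to an alkene.

The single change between the two structures is the group on C4, an atom that gains a bond in the reaction: the hydroxymethyl member carries a hydroxymethyl group there, the methoxy member a methoxy group. In the hydroxymethyl member C4 is bonded to the carbon of that group, and its oxygen stands two bonds from C4; in the methoxy member the oxygen is bonded to C4 directly and bears a methyl group. Everything else is common to both members. The ylide has N2 at its centre, with a methyl group and a formal positive charge; N2 is double bonded to C9, which bears an ethyl group, and single bonded to C5, a methylene carbon with a formal negative charge. The alkene has a terminal methylene carbon, C3, double bonded to C4, and C4 also carries a methyl group. In both reactions C9-C4 and C5-C3 form, C9-N2 drops to a single bond and C4-C3 drops to a single bond; no bond breaks. Each product is a neutral pyrrolidine, a ring of five atoms running N2, C5, C3, C4, C9, with a methyl group on N2, the ethyl group on C9, and a methyl group and the changed group on C4.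

For either member a barrier is the height above the separated molecules; the kind of energy and the medium stay the same throughout: electronic energy, in the gas phase; two barriers that lie 1.0 kcal/mol or less apart count as too close to call; the geometries come from B3LYP-D3(BJ)/def2-SVP for both levels. At M06-2X/def2-TZVP the barrier is 3.9 kcal/mol for the hydroxymethyl member and 10.4 kcal/mol for the methoxy member: the hydroxymethyl member has the lower barrier, by 6.5 kcal/mol. For the hydroxymethyl member the barrier at ωB97M-V/def2-TZVP is 3.8 kcal/mol, for the methoxy member it is 10.1 kcal/mol: the hydroxymethyl member has the lower barrier, by 6.3 kcal/mol. Between M06-2X/def2-TZVP and ωB97M-V/def2-TZVP the two barriers move by -0.1 kcal/mol (the hydroxymethyl member) and -0.3 kcal/mol (the methoxy member); taken as the methoxy member's barrier less the hydroxymethyl member's, the gap is +6.5 kcal/mol at M06-2X/def2-TZVP and +6.3 kcal/mol at ωB97M-V/def2-TZVP, a move of 0.2 kcal/mol. With 169 pairs of 181 reactions of this class counted, barriers move by 0.3 kcal/mol in the median, gaps by 0.2 kcal/mol, each taken without its sign; in eight of ten pairs the gap moves by 0.4 kcal/mol at most; of the 116 pairs whose gap is called at M06-2X/def2-TZVP, the order at ωB97M-V/def2-TZVP is the same in 111, the reverse in none and too close to call in 5; this pair is among those counted. Where a further pair of the class comes in, what the gap is at M06-2X/def2-TZVP serves as the estimate at ωB97M-V/def2-TZVP, and eight of ten stay within 0.4 kcal/mol of that; the barriers themselves move somewhat further: 0.3 kcal/mol in the median against 0.2 kcal/mol, less than twice as far; how true either level is lies outside these numbers. Worked on this pair: a move of 0.2 kcal/mol, within the allowance of 0.4 kcal/mol; the hydroxymethyl member has the lower barrier at M06-2X/def2-TZVP and at ωB97M-V/def2-TZVP alike: the order holds.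

How often such an estimate holds was counted on some computed cases of the class; for further cases it may hold less often.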